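Which bonds have to be made and which broken in this reaction, `C[C:2]1=[C:4](c2cccc(Cl)c2)[C@H:3]2CC[C@@H:6]1[C:5]2=[O:9]>>C[C:2]1=[CH:6]CC[CH:3]=[C:4]1c1cccc(Cl)c1.[C-:5]#[O+:9]`, and between which labelled atoms?

As drawn, from left to right, this step is a cheletropic loss of carbon monoxide from a cyclic ketone to a diene.

Two bonds break: C3-C5 and C6-C5. These are the two single bonds that tie the carbonyl carbon C5 into the reactant, and their loss releases C5 and O9 as one small molecule. No bond forms between atoms that were unbonded in the reactant. What gets made is bond order within the carbon skeleton: C3-C4 rises to a double bond, C2-C6 rises to a double bond, and C4-C2 drops to a single bond. C5-O9, a double bond in the ketone, is drawn as a triple bond in carbon monoxide, with a formal negative charge on C5 and a formal positive charge on O9.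

Now look at what sits on these atoms in the reactant. It is a bridged bicyclic ketone with C3 and C6 as bridgeheads, each bearing one hydrogen. Three bridges join them: the carbonyl carbon C5 alone, a pair of methylene groups, and the pair C4 and C2, drawn with a double bond between them. C2 is bonded to C6 and carries a methyl group. C4 is bonded to C3 and carries a phenyl ring with chlorine at its meta position. Leave out C5, and C2, C4, C3, C6 and the two methylene carbons make up a six-membered ring.

What is new in the product is the diene inside that six-membered ring, its two double bonds joined through C4-C2. C3 and C6 are now alkene carbons, each still bearing its hydrogen.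

Barriers from the reactant at its lowest located minimum, in electronic energy, in the gas phase, on geometries optimised at B3LYP-D3(BJ)/def2-SVP.

-2.9 kcal/mol: by so much this step's barrier moves from B3LYP-D3(BJ)/def2-SVP, 36.5 kcal/mol, to B3LYP-D3(BJ)/def2-TZVP, 33.6 kcal/mol.

The 378 steps of its class computed alike show -3.5 kcal/mol in the median for that change, eight of ten between -4.0 kcal/mol and -2.7 kcal/mol: this step lies inside that span.

A next step of this class computed alike: its barrier at B3LYP-D3(BJ)/def2-SVP plus the class's median, give or take 0.8 kcal/mol, is what to expect at B3LYP-D3(BJ)/def2-TZVP: it held in eight of ten or more of these steps.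

Held against this step: the sum, 33.0 kcal/mol, lies 0.6 kcal/mol from the barrier at B3LYP-D3(BJ)/def2-TZVP, 33.6 kcal/mol: inside the allowance.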